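Start with what sits on and next to the reacting atoms in this step, drawn here with its labels: `C[CH:4](O)[C:8](C)(O)[NH:9][CH2:2]N>>C[C-:8](O)/[NH+:9]=[CH:2]\N.C[CH2:4]O`. The steps of one class all share one pattern of changing bonds between the same elements; in this step a carbon-hydrogen bond forms, a carbon-carbon bond breaks, a carbon-hydrogen bond breaks and a carbon-nitrogen single bond becomes a double bond; the members are steps that start from one molecule, taken from two public data sets and computed anew. For the class it counts which bonds change and which of them share an atom, nothing else in the molecule; no member has more than 10 non-hydrogen atoms.

What do you see at C8? You see a methyl group, a hydroxyl group, N9 and C4: four non-hydrogen neighbours and no hydrogen at all. Its neighbour C4 carries a methyl group, a hydroxyl group and one hydrogen. N9 bears one hydrogen and links C8 to C2. And C2? That is a methylene carbon, holding H2, a second hydrogen, N9 and an amino group. The reactant is one open chain with two hydroxyl groups and two nitrogens, and you will find no ring in it as drawn.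

Now, which bonds change? The C8-C4 bond breaks, and the one molecule becomes two. H2 changes partner: the C2-H2 bond breaks and the C4-H2 bond forms. What do you get? One product is ethanol, in which C4 bears the former H2 where C8 stood. In the other product, C8 has a formal negative charge, while N9 has a formal positive charge and a double bond to C2.

B3LYP-D3(BJ)/def2-SVP for energies, geometries and harmonic frequencies alike, an ideal gas at 298.15 K and 1 atm; in this class one molecule passes through the saddle point, and barriers count from the minimum at the reactant end of the path. To the electronic barrier are added the changes in zero-point energy and thermal enthalpy and the entropy term, which is minus the temperature times the change in entropy. This step's barrier goes from 78.3 kcal/mol in electronic energy to 71.2 kcal/mol in free energy: by -7.1 kcal/mol. A lone molecule gives up neither its translation nor much of its rotation on the way up, so the entropy term stays small: -1.7 kcal/mol. In the 69 steps counted for this class the median correction is -6.3 kcal/mol, four in five from -7.3 kcal/mol to -4.1 kcal/mol; this step's correction lies inside that range. With 6.3 kcal/mol taken off, the electronic barrier met the barrier in free energy within 2.2 kcal/mol in at least four of five counted steps; the same serves for a further step of the class. The rule's answer for this step is 72.0 kcal/mol, the calculated barrier 71.2 kcal/mol; they part by 0.8 kcal/mol: inside the margin.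

How often such an estimate holds was counted on some computed cases of the class; for further cases it may hold less often.

On the same geometries the more reliable ωB97M-V/def2-TZVP gives this step an electronic barrier of 90.6 kcal/mol.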